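Take two small molecules, the sulfine `CC(C)/[CH:1]=[S+:3]/[O-:9]` and the alkyne `C[C:5]#[C:2]OC`. Both paths today start from exactly this pair, and what differs between them is which end meets which. Read the ends off the drawings. The sulfine has C1, the carbon with the isopropyl group, then S3, then O9, the oxygen. The alkyne has C2, which carries the methoxy group, and C5, which carries the methyl group. In how many ways can you join these ends? In two.

Here is one of them, with every reacting atom numbered: `CC(C)/[CH:1]=[S+:3]/[O-:9].CO[C:2]#[C:5]C>>CO[C:2]1=[C:5](C)[O:9][S:3][C@@H:1]1C(C)C`. Look at the right-hand side. C1-C2 forms, O9-C5 forms, and a ring of five atoms closes: C1, C2, C5, O9 and S3. The methoxy-bearing carbon has landed on carbon, on C1. The methoxy-bearing carbon at carbon path: this sulfine has two forms, and this step starts from the one with the larger group on carbon across from the oxygen; its barrier and reaction energy count from that form alone.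

Now the other one: `CC(C)/[CH:1]=[S+:3]/[O-:9].CO[C:2]#[C:5]C>>CO[C:2]1=[C:5](C)[C@@H:1](C(C)C)[S:3][O:9]1`. Here C1-C5 forms and O9-C2 forms. A ring of five atoms closes again, from the same atoms, but the methoxy-bearing carbon is now joined to O9, the oxygen. The methoxy-bearing carbon at oxygen path: this sulfine has two forms, and this step starts from the one with the larger group on carbon across from the oxygen; its barrier and reaction energy count from that form alone.

What do the two drawings share? In each, C1-S3 drops to a single bond, and the triple bond of the alkyne ends up as a double bond inside the ring. And what can you see apart? In one product the methyl-bearing carbon is bonded to the ring oxygen, in the other the methoxy-bearing carbon is.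

That leaves three questions open. What do the two transition states look like? How high is each barrier? And what sets the two transition states apart?

Begin with the methoxy-bearing carbon at carbon path. What distances do the two new bonds have at the saddle point? The optimised structure has 2.16 Å for C1-C2 and 2.32 Å for O9-C5 at the transition state of the methoxy-bearing carbon at carbon path. A distance is one measure of a forming bond. For a second measure, the bond orders are of Wiberg's kind, in the IAO basis, at B3LYP-D3(BJ)/def2-SVP. The two forming bonds have made 29% of their change in bond order on average at the transition state of the methoxy-bearing carbon at carbon path.

Now cross to the methoxy-bearing carbon at oxygen path and ask the same two things. At its saddle point the calculation finds 2.18 Å for C1-C5 and 2.42 Å for O9-C2 at the transition state of the methoxy-bearing carbon at oxygen path. The two forming bonds have made 27% of their change in bond order on average.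

How high are the two barriers? Here the energies enter. The level is ωB97M-V/def2-TZVP//B3LYP-D3(BJ)/def2-SVP in the gas phase, the energies are given in electronic energy and a barrier is counted from the separated molecules, unless something else is named. Take the two paths in the order you met them: going from the methoxy-bearing carbon at carbon path to the methoxy-bearing carbon at oxygen path lowers the barrier in electronic energy above the separated molecules at ωB97M-V/def2-TZVP//B3LYP-D3(BJ)/def2-SVP in the gas phase by 1.6 kcal/mol, from 20.6 kcal/mol to 19.0 kcal/mol. With those two barriers in hand, the methoxy-bearing carbon at oxygen path is favoured over the methoxy-bearing carbon at carbon path, of the paths computed.

What sets the two transition states apart? Where do they stand along the path? The transition state is early in both paths. And how much of the bond change has each made? Here the mean share of their change in bond order that the two forming bonds have made at the transition state of the methoxy-bearing carbon at carbon path, 29%, and that at the transition state of the methoxy-bearing carbon at oxygen path, 27%, are about the same. Ask then how evenly the two new bonds form, and the synchronicity at the transition state of the methoxy-bearing carbon at carbon path, 0.77, is larger than that at the transition state of the methoxy-bearing carbon at oxygen path, 0.67.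

What about the far end of each path? Each one closes its own ring, and here the reaction energy in electronic energy between the separate, relaxed molecules of the two sides at ωB97M-V/def2-TZVP//B3LYP-D3(BJ)/def2-SVP in the gas phase on the methoxy-bearing carbon at carbon path, -59.1 kcal/mol, is higher than that on the methoxy-bearing carbon at oxygen path, -63.2 kcal/mol. Finally, you can set the barriers side by side once more: the barrier in electronic energy above the separated molecules at B3LYP-D3(BJ)/def2-SVP in the gas phase on the methoxy-bearing carbon at carbon path, 9.9 kcal/mol, is higher than that on the methoxy-bearing carbon at oxygen path, 7.6 kcal/mol.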